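`O=[c:7]1[o:6][c:2](-c2ccco2)[n:1][s:5]1>>O=[C:7]=[O:6].c1coc([C:2]#[N+:1][S-:5])c1`

`O=[c:7]1[o:6][c:2](-c2ccccc2Cl)[n:1][s:5]1>>O=[C:7]=[O:6].Clc1ccccc1[C:2]#[N+:1][S-:5]`

The two reactions drawn here belong to one class: read from left to right, each is a loss of carbon dioxide from a 1,3,4-oxathiazol-2-one to a nitrile sulfide.

Same in both reactions: a five-membered ring of one sulfur, one nitrogen, one oxygen and two carbons, with a carbonyl oxygen outside the ring. Going round it, C2 is bonded to N1 and O6, N1 to S5, S5 to C7, and C7 to O6, and C7 carries the carbonyl oxygen. Two ring bonds break, the same two in each member: C2-O6 and S5-C7. No new bond forms between separate atoms; the ring just opens into two fragments. C7-O6 rises to a double bond, so C7 ends up with both its oxygens as carbon dioxide. The other fragment keeps C2, N1 and S5 as a chain, the nitrile sulfide: C2-N1 is drawn as a triple bond there, N1 carries the formal positive charge and S5 the formal negative charge.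

The one change is the group on C2. In the 2-furyl member it is a furan ring joined through the carbon next to its oxygen; in the 2-chlorophenyl member it is a benzene ring with chlorine on the carbon next to the point of attachment. C2 loses its bond to O6, so the group sits directly on a reacting atom, and it stays on C2 in the nitrile sulfide.

A gap is called only where it is larger than 1.0 kcal/mol; both members' barriers are counted from the reactant at its lowest located minimum; every barrier below is computed at B3LYP-D3(BJ)/def2-SVP in the gas phase; both kinds of energy are computed on one set of geometries, optimised at B3LYP-D3(BJ)/def2-SVP, with the harmonic frequencies from there; the zero-point-corrected energy is the electronic energy plus the zero-point energy of the harmonic vibrations.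

For the 2-furyl member the barrier in electronic energy is 35.1 kcal/mol, for the 2-chlorophenyl member it is 31.0 kcal/mol, a gap of 4.1 kcal/mol with the 2-chlorophenyl member as the lower.

The 2-furyl member's barrier stands at 32.9 kcal/mol and the 2-chlorophenyl member's at 29.0 kcal/mol in the zero-point-corrected energy: the 2-chlorophenyl member has the lower barrier, by 3.9 kcal/mol.

With the change of the kind of energy the 2-furyl member's barrier moves by -2.2 kcal/mol and the 2-chlorophenyl member's by -2.0 kcal/mol; the 2-chlorophenyl member's barrier less the 2-furyl member's makes a gap of -4.1 kcal/mol before the change and of -3.9 kcal/mol after, a move of 0.2 kcal/mol.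

With 189 pairs of 157 reactions of this class counted, the same change of the kind of energy moves a barrier by 2.1 kcal/mol in the median and a pair's gap by 0.1 kcal/mol, sizes without sign; eight of ten gaps move by 0.1 kcal/mol or less; the order that is called in electronic energy, in 73 pairs, stands in the zero-point-corrected energy in 69, is turned round in none and is too close to call in 4; the count takes in this pair too.

With a further pair of the class in view, the estimate of the gap in the zero-point-corrected energy is the gap in electronic energy, to within 0.1 kcal/mol in eight cases of ten; a barrier by itself moves by 2.1 kcal/mol in the median, at least twice as far as a gap (0.1 kcal/mol); the 0.1 kcal/mol comes from the spread of the gaps' moves and says nothing of the error of the harmonic treatment.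

The gap of this pair moves by 0.2 kcal/mol, which lies beyond the 0.1 kcal/mol that covers eight cases of ten; and the order stands: the lower barrier is the 2-chlorophenyl member's in electronic energy and in the zero-point-corrected energy.

How often such an estimate holds was counted on some computed cases of the class; for further cases it may hold less often.

Outside that comparison, on the same geometries, the more reliable ωB97M-V/def2-TZVP gives electronic barriers of 43.3 kcal/mol for the 2-furyl member and 38.3 kcal/mol for the 2-chlorophenyl member.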